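Start with what the drawings alone show. The first partner, `C=CC[N+:5](=[CH2:9])[O-:4]`, carries three reacting atoms in a row: the methylene carbon C9, the nitrogen N5 with a formal positive charge, and the oxygen O4 with a formal negative charge. An allyl group hangs on N5, and its own double bond appears unchanged in the product. The second partner, `C/[CH:3]=[CH:6]/C(F)(F)F`, is an alkene with a methyl group on C3 and a trifluoromethyl group on C6. The product, `C=CC[N:5]1[CH2:9][C@@H:6](C(F)(F)F)[C@H:3](C)[O:4]1`, is a ring of five atoms in which O4 is joined to the carbon bearing the methyl group and C9 to the carbon bearing the trifluoromethyl group.

The bookkeeping is then plain. C9-C6 forms and O4-C3 forms. C9-N5 drops to a single bond, and C6-C3 drops to a single bond. At the transition state the reacting atoms form a ring of five atoms, and its shape is endo. Endo and exo go by the alkene's methyl group here, and not by its trifluoromethyl group.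

A drawing says nothing about timing or cost, so the questions have to be put. Where on the path does the saddle point lie? How long are the two new bonds there, and how much bond is in each? Do they change one after the other or side by side? How high is the barrier, and how does the number move with a second method?

Before any answer, the terms need fixing. On the bonding side, charges are IAO charges and bond orders are Wiberg bond orders in the IAO basis. On the energy side, unless something else is named, an energy here is an electronic energy at B3LYP-D3(BJ)/def2-SVP in the gas phase, and a barrier is counted from the complex of the two partners.

The place to look at is the top of the profile, with an eye on the two gaps between the partners, from C9 across to C6 and from O4 across to C3. The path shows that 52% into the stretch of the path in which the bonds change, the electronic energy at B3LYP-D3(BJ)/def2-SVP in the gas phase stands at 15.3 kcal/mol above the complex of the two partners; C9-C6 is 2.23 Å long (bond order 0.37), O4-C3 is 2.05 Å long (0.37). For this top the calculation gives a barrier of 15.3 kcal/mol in electronic energy above the complex of the two partners at B3LYP-D3(BJ)/def2-SVP in the gas phase. A single-point energy on the same geometry yields a barrier of 18.5 kcal/mol in electronic energy above the complex of the two partners at ωB97M-V/def2-TZVP//B3LYP-D3(BJ)/def2-SVP in the gas phase.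

One point of a path cannot speak for the whole of it, and the question of sequence needs the whole course of both bond orders. Followed from end to end, along the path O4-C3 and C9-C6 change together.

What remains is the product end. Are the two gaps at the lengths of ordinary single bonds there, and where does the energy stand relative to the starting complex? Close to the end of the ring closure, 97% into the stretch of the path in which the bonds change, the electronic energy at B3LYP-D3(BJ)/def2-SVP in the gas phase stands at 13.2 kcal/mol below the complex of the two partners; C9-C6 is 1.64 Å long (bond order 0.92), O4-C3 is 1.55 Å long (0.87).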